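Notes to self on the ring closure of `C/C(=C/C(=O)O)C(=O)O` to `CC1(C(=O)O)C=C(O)O1`. On first seeing the structures, the forecaster thought this should be a hard step. The labelled reaction is `C/[C:8](C(=O)O)=[CH:6]/[C:4](O)=[O:9]>>C[C:8]1(C(=O)O)[O:9][C:4](O)=[CH:6]1`.

What the drawing says: O9 is the carbonyl oxygen of the acid group at C4. C8 is the alkene carbon that carries the methyl group and the other acid group. C8-O9 forms, and that gives a four-membered ring made of C8, O9, C4 and C6. In the same step C8-C6 drops to a single bond, C4-C6 rises to a double bond, and C4-O9 drops to a single bond. C8 ends up bonded to four non-hydrogen atoms.

Now the forecaster's chain of thought, kept short. The forecaster reasoned that the open diacid has its alkene conjugated with both acid groups and that the closed ring would give this up. It reasoned that a small ring with a double bond inside it would cost further energy. The forecaster judged that a carbonyl oxygen belonging to an acid group should be a poor nucleophile, and that the substituents on C8 should make the approach harder. The forecaster thought the acid group on C8 might help the oxygen a little, but it thought this would not change the outcome. From all this the product was expected to lie well above the reactant. The forecaster inferred that the transition state should therefore look like the product, with the ring largely made and the new carbon-oxygen contact already short. The barrier was expected to carry both the cost of the ring and the conjugation given up.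

On to the calculation, geometry first. The saddle point is a ring of four reacting atoms, with a single imaginary frequency of 559i cm-1. The optimised structure there has a C8-O9 distance of 1.96 Å at the transition state, to be set beside a C8-O9 distance of 1.49 Å at the product end of the path. The blind forecast of 1.95 Å for C8-O9 at the transition state is 0.01 Å shorter than the calculated value and counts as a hit.

For the electronic side a convention is needed: the charges are IAO charges and the bond orders are of Wiberg's kind, in the IAO basis, at B3LYP-D3(BJ)/def2-SVP. The four bonds of the ring come with a C8-O9 bond order of 0.46 at the transition state, a C8-C6 bond order of 1.20 and a C4-C6 bond order of 1.42. The old carbonyl bond shows a C4-O9 bond order of 1.27. For the charges, the carbon end goes from C8 with a charge of 0.04 e at the reactant end of the path to C8 with a charge of 0.22 e at the transition state. The oxygen end goes from O9 with a charge of -0.46 e at the reactant end of the path to O9 with a charge of -0.47 e at the transition state. As for the course of the path, along the path the bonds change in one stage. How far along is the new bond? C8-O9 has made 50% of its change in bond order at the transition state. On the position of the saddle point: the blind forecast that the transition state would be late does not hold: the saddle point is central.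

Last, the energies, and their convention: what follows is electronic energy at ωB97M-V/def2-TZVP on geometries from B3LYP-D3(BJ)/def2-SVP in the gas phase wherever nothing else is named, with each barrier counted from the minimum at the reactant end of the path. Between the two ends the calculation finds a 36.9 kcal/mol reaction energy in electronic energy between the minima at the two ends of the path at ωB97M-V/def2-TZVP//B3LYP-D3(BJ)/def2-SVP in the gas phase. The climb to the saddle point is a barrier in electronic energy above the minimum at the reactant end of the path at ωB97M-V/def2-TZVP//B3LYP-D3(BJ)/def2-SVP in the gas phase that comes to 56.7 kcal/mol. The blind forecast of 48.0 kcal/mol for the barrier in electronic energy above the minimum at the reactant end of the path at ωB97M-V/def2-TZVP//B3LYP-D3(BJ)/def2-SVP in the gas phase lies 8.7 kcal/mol under the calculated value.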